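`CC1(C#N)CC[C:9](=[O+:1][O-:7])CC1`

What has to be made and what has to be broken among C9, O1 and O7? Read the step as drawn: `CC1(C#N)CC[C:9](=[O+:1][O-:7])CC1>>CC1(C#N)CC[C:9]2(CC1)[O:1][O:7]2`. As drawn, from left to right, this step is a closure of a carbonyl oxide to a dioxirane. What do you see in the reactant? You see a six-membered carbon ring. C9 is one of its members, and it carries O1 outside the ring through a double bond. O1 holds a formal positive charge and is singly bonded to O7, the terminal oxygen, which holds a formal negative charge. What sits next to C9? On each side it has a methylene group in the ring. And where are the substituents? Look at the ring carbon opposite C9: it bears a methyl group and a cyano group, with two methylene groups on each side between it and C9. Now the bonds. C9-O7 forms, the one new bond of the step, and C9-O1 drops to a single bond. What is new in the product? It has a three-membered ring of C9, O1 and O7, spiro-joined to the carbon ring at C9. C9 now bears both oxygens, and O1 and O7 are both neutral. Both barriers start from the reactant at its lowest located minimum; B3LYP-D3(BJ)/def2-SVP, gas phase, is the level of geometries, harmonic frequencies and energies alike; in this class one molecule passes through the saddle point. At absolute zero the vibrations still hold energy, the zero-point energy; its change up to the saddle point corrects the electronic barrier. The electronic barrier of this step, 21.5 kcal/mol, becomes 20.9 kcal/mol with zero-point energy: the correction amounts to -0.6 kcal/mol. The class is counted over 32 steps: their median correction is -0.9 kcal/mol, and four in five of them fall between -1.4 kcal/mol and -0.7 kcal/mol; the step told here lies over that range. An estimate for a further step of the class: its electronic barrier with 0.9 kcal/mol taken off, give or take 0.5 kcal/mol; at least four counted steps in five bear that out. Here: 20.6 kcal/mol with the median correction, 20.9 kcal/mol by the calculation: 0.3 kcal/mol apart, inside the margin; the margin is the longer of that range's two sides from the median, so a step beyond the end nearer the median can still lie inside it.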